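What could the forecaster see, and what stayed closed to it? It saw the two structures, the bonds that change, the level, the medium and the question asked; it saw no number of the calculation. The first thing to establish is what the drawing itself contains. The step as drawn is `COC(=O)[C:8]([CH2:3][CH2:5][C:9](Cl)=[CH2:2])=[CH2:6]>>COC(=O)[C:8](=[CH2:3])[CH2:6][CH2:2][C:9](Cl)=[CH2:5]`. As drawn, from left to right, this step is a Cope rearrangement. The molecules on the two sides of this step are the same, though atoms have changed places: the step is degenerate.

What does the drawing fix? The six carbons C2, C9, C5, C3, C8 and C6 form a chain. C5-C3 breaks and a new bond C2-C6 closes. Along the same chain C9-C5 rises to a double bond, C3-C8 rises to a double bond, C2-C9 drops to a single bond and C8-C6 drops to a single bond. C8 carries the ester group and C9 carries the chlorine. The path in question is the boat: the six atoms of the ring lie roughly as in the boat form of cyclohexane. The drawing alone says nothing of how high that path climbs or how long its bonds are at the top.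

The forecaster reasoned from that drawing alone. The forecaster reasoned that a step between one compound and itself would be thermoneutral, and it expected a central transition state. It reasoned that the ester group and the chlorine should stabilise radical character on C8 and C9. The forecaster pictured that character building up at exactly those two positions as the transition state tightens. Both groups should therefore shorten the distances at the saddle point and lower the barrier against the unsubstituted parent. The forecaster thought the boat path of that parent a suitable starting height, and it expected the two groups to take a part of that height away. The forming bond C2-C6 and the breaking bond C5-C3 should have close lengths at the saddle point, with C2-C6 slightly the shorter owing to that tightening.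

Each of these now has to be tested against something computed. What kind of path joins the two sides? Before any height can be quoted, its terms must be named: the level is ωB97X-D/def2-TZVP//B3LYP-D3(BJ)/def2-SVP in the gas phase, the energies are given in electronic energy and a barrier is counted from the reactant at its lowest located minimum, unless something else is named. The path runs in one stage, and the saddle point has a single imaginary frequency of 529i cm-1.

How high, then, is that saddle point, and how much does the answer depend on the functional? Each functional is a model, and one height alone is a thin answer. With the saddle point and the minima on both sides kept as optimised at B3LYP-D3(BJ)/def2-SVP, the barrier in electronic energy above the reactant at its lowest located minimum in the gas phase comes to 35.8 kcal/mol at B3LYP-D3(BJ)/def2-SVP, 39.6 kcal/mol at M06-2X/6-311+G(d,p), 39.9 kcal/mol at M06-2X/6-31G(d), 36.1 kcal/mol at PBE0-D3(BJ)/def2-TZVP and 41.7 kcal/mol at ωB97X-D/def2-TZVP. The blind forecast of 35.0 kcal/mol for the barrier in electronic energy above the reactant at its lowest located minimum at ωB97X-D/def2-TZVP//B3LYP-D3(BJ)/def2-SVP in the gas phase proved 6.7 kcal/mol too low.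

With the height settled, what of the geometry at the top? The yardstick for the forming bond is its finished length, and the path closes at a C2-C6 distance of 1.55 Å at the product end of the path. The saddle point has a C2-C6 distance of 2.09 Å at the transition state. The forecast of 1.95 Å for C2-C6 proved 0.14 Å too short, which counts as a hit. For the breaking bond the yardstick lies at the other end of the path, with a C5-C3 distance of 1.53 Å at the reactant end of the path. The optimised saddle point shows a C5-C3 distance of 2.09 Å at the transition state. The forecast of 2.00 Å for C5-C3 proved 0.09 Å too short, which counts as a hit. Set beside each other, C2-C6 at the transition state, 2.09 Å, and C5-C3, 2.09 Å, are about the same.

One more question remains, and it needs a scale of its own: by bond order is meant the Wiberg bond order in the IAO basis, by charge the IAO charge, at B3LYP-D3(BJ)/def2-SVP. What stands at the saddle point on that scale? The two bonds in question show a bond order of 0.48 for C2-C6 at the transition state and a bond order of 0.48 for C5-C3. Around them stand a bond order of 1.41 for C9-C5 and a bond order of 1.38 for C3-C8. The remaining pair has a bond order of 1.41 for C2-C9 and a bond order of 1.38 for C8-C6. How far has each bond come between its two ends? C2-C6 has made 49% of its change in bond order, and C5-C3 has made 52% of its change in bond order. The imaginary mode offers a separate test: C2-C6 makes up 50% of the stretching of the two forming and breaking bonds in the imaginary mode, and C5-C3 makes up 50% of the stretching of the two forming and breaking bonds in the imaginary mode. The calculation adds a synchronicity of 0.97 at the transition state. The blind forecast that the transition state would be central holds: this is a central transition state.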